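The bonds to be made and broken stand in the reaction as drawn: `C[C:6]1=[CH:1][CH2:11][C:4](c2ccc(C#N)cc2)=[CH:10][CH2:7]1>>C[c:6]1[cH:1][cH:11][c:4](-c2ccc(C#N)cc2)[cH:10][cH:7]1.[H][H]`. H11-H7 forms, C11-H11 breaks and C7-H7 breaks. One molecule enters and two leave: the ring compound and a molecule of dihydrogen.

Where do these atoms sit? The reactant holds a six-membered carbon ring with two double bonds. C6 carries the methyl group and is double-bonded to C1. C1 is joined to C11, and C11 is joined to C4. C4 carries the para-cyanophenyl group and is double-bonded to C10. C10 is joined to C7, and C7 is joined back to C6. C11 and C7 are the two saturated ring carbons, each with two hydrogens, and they stand opposite each other in the ring. H11 is one of the pair on C11, and H7 is one of the pair on C7.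

What becomes of the ring? Each saturated carbon gives up one hydrogen and keeps the other. The ring is then a benzene ring, with the methyl group on C6 and the cyanophenyl group on C4, opposite each other.

Which ring bonds change? C11-C1 and C11-C4 are single as drawn in the reactant and gain double-bond character, and so do C6-C7 and C7-C10. C1-C6 and C10-C4, the two double bonds of the reactant, lose double-bond character.

What stays as it is? The methyl group, the cyanophenyl ring and its cyano group are drawn alike on both sides of the arrow. No atom bears a formal charge in the reactant or in either product. The two hydrogens that leave come from different carbons, H11 from C11 and H7 from C7, and they end up bonded to each other.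

How high is the barrier for this step?

No structure was relaxed in a solvent: each number there rests on single points at the gas-phase geometries and is set against the gas phase; energies are electronic, at B3LYP-D3(BJ)/def2-SVP, the barrier counted from the minimum at the reactant end of the path; 0.5 kcal/mol or less counts as about the same.

The calculation gives a barrier of 46.4 kcal/mol in the gas phase for this step.

The conductor-like model lowers the barrier by 0.3 kcal/mol in acetonitrile and lowers it by 0.2 kcal/mol in toluene: both count as about the same as in the gas phase.

SMD lowers the barrier by 0.1 kcal/mol in acetonitrile and raises it by 0.1 kcal/mol in toluene: both count as about the same as in the gas phase.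

For each solvent the two continuum models, the conductor-like one and SMD, give barriers within 0.5 kcal/mol of each other.

Charges are IAO charges.

The named atoms are the ring carbons C1, C11, C4, C6, C7 and C10 and the hydrogens H7 and H11: at them C11-H11 and C7-H7 break, H11-H7 forms, C11-C1, C11-C4, C6-C7 and C7-C10 gain double-bond character, and C1-C6 and C10-C4 lose double-bond character.

Signs aside, the named atoms bear 0.37 e less charge at the transition state than at the reactant end of the path.

Take 100 steps computed alike whose named atoms bear over 0.10 e less charge, signs aside, at the transition state: acetonitrile in the conductor-like model lowers the barrier in 31 of them, leaves it about the same in 35 and raises it in 34; this step is among the 35 with about the same barrier; in SMD acetonitrile leaves this step's barrier about the same.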